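A: Start with the drawn reactant, `[H]/N=[C:9](\[NH2:5])[CH2:4][C:2](C)=[CH2:6]`. C9 is the amidine carbon. It carries an imine nitrogen, the amino nitrogen N5 with its hydrogen H5, and the methylene C4. C4 is joined to C2, and C2 bears a methyl group and the terminal methylene C6.

B: And the products?

A: `C[C:2]([CH3:6])=[CH2:4]` and `N=[C:9]=[NH:5]`. C6-H5 forms. H5-N5 breaks. C4-C9 breaks. In the drawing N5-C9 rises to a double bond, C2-C4 rises to a double bond, and C6-C2 drops to a single bond.

B: Count the atoms: H5, N5, C9, C4, C2, C6. That is a ring of six at the transition state. What would one expect from the structures alone?

A: The forecaster reasoned that a cyclic shift of this kind should pass through a single transition state with no intermediate. It reasoned that the hydrogen is a light atom with a short way to travel, and that the lone pair on the other nitrogen would help it leave. The forecaster therefore expected the new bond to hydrogen to change before the carbon-carbon bond gives way.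

B: And the position of the saddle point, and its height?

A: The forecaster thought that cutting a carbon-carbon single bond to make a cumulated product would cost energy, and that this should push the transition state toward the product side. It expected the reorganization of the ring atoms to set the height of the barrier, and it guessed a value on that reasoning.

B: Then follow the path. State the conventions before any value.

A: On energies, barriers are counted from the minimum at the reactant end of the path; unless something else is named they are given in electronic energy, in the gas phase, at B3LYP-D3(BJ)/def2-SVP. On bonding, the bond orders are of Wiberg's kind, in the IAO basis and the charges are IAO charges.

B: Where do H5 and the two heavy-atom ends stand near the start of the stretch?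

A: The calculation gives a point there: at 3% of the stretch of the path in which the bonds change the electronic energy at B3LYP-D3(BJ)/def2-SVP in the gas phase is 15.3 kcal/mol above the minimum at the reactant end of the path, with C6-H5 at 1.88 Å (bond order 0.06), H5-N5 at 1.03 Å (0.84), C4-C9 at 1.62 Å (0.91).

B: Next I would look at H5 between N5 and C6, and at the C4-C9 distance, at the top of the profile.

A: At the top, at 44% of that stretch the energy is 56.7 kcal/mol, with C6-H5 at 1.20 Å (bond order 0.66), H5-N5 at 1.63 Å (0.23), C4-C9 at 1.89 Å (0.52).

B: So where on the stretch is the saddle point, in the sense the forecaster meant?

A: On the position, the blind forecast that the transition state would be late holds: judged by how far the bond changes have come, the transition state is late.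

B: Is there any stop on the way?

A: On the shape of the path, the forecast that the path would run in one stage holds: the path runs in one stage.

B: And the sequence of hydrogen transfer and carbon-carbon cleavage?

A: For the saddle point itself the calculation says that at the transition state, C6-H5 is further along than C4-C9. On the sequence along the path, the blind forecast that C6-H5 would change before C4-C9 along the path has the numbers leaning its way: they put C6-H5 ahead, though not by enough on every measure for a firm call.

B: Now the height.

A: The calculation gives a 56.7 kcal/mol barrier in electronic energy above the minimum at the reactant end of the path at B3LYP-D3(BJ)/def2-SVP in the gas phase. On the same geometries the second method gives a 61.7 kcal/mol barrier in electronic energy above the minimum at the reactant end of the path at ωB97M-V/def2-TZVP//B3LYP-D3(BJ)/def2-SVP in the gas phase.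

B: And the guessed value?

A: On the height, the blind forecast of 38.0 kcal/mol for the barrier in electronic energy above the minimum at the reactant end of the path at B3LYP-D3(BJ)/def2-SVP in the gas phase came out 18.7 kcal/mol too low.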